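`[H]/[O+:1]=[C-:6]\[C:8](C)(N)[O:9]C`

Notes to self, on one saddle point looked at from several levels. Three atoms make the ring at the saddle point: C6, C8 and O9. The step is `[H]/[O+:1]=[C-:6]\[C:8](C)(N)[O:9]C>>C[O:9]/[C:6]([OH:1])=[C:8](/C)N`. In the reactant `[H]/[O+:1]=[C-:6]\[C:8](C)(N)[O:9]C` the methoxy oxygen O9 hangs on C8, and C8 also carries a methyl group and an amino group. Next door is C6, drawn with a negative formal charge, and C6 is double-bonded to O1, which carries a hydrogen and a positive formal charge. In the product `C[O:9]/[C:6]([OH:1])=[C:8](/C)N` the methoxy group sits on C6.

Reading the bonds off the two drawings: C6-O9 forms. C8-O9 breaks. C6-O1 drops to a single bond, leaving a plain hydroxyl group on C6. C6-C8 rises to a double bond. So the methoxy group shifts from one carbon to its neighbour, and both formal charges are gone in the product. The atoms that hold the migrating oxygen are the two ends of the bond it travels along, which is where the three-membered ring of reacting atoms comes from.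

Bookkeeping on how the numbers hang together. The saddle point and the minima on both sides of it were optimised at B3LYP-D3(BJ)/def2-SVP in the gas phase. Every other level is a single point on those same structures. Convention for these notes: energies are given in electronic energy at B3LYP-D3(BJ)/def2-SVP in the gas phase, unless something else is named, and a barrier is counted from the minimum at the reactant end of the path.

Questions I want answered. How high is the climb for the methoxy shift at the geometry's own level? How much energy separates the two minima? How much does each number move when the level changes while the structures stay fixed?

Starting at the geometry's own level, the calculation gives a barrier in electronic energy above the minimum at the reactant end of the path at B3LYP-D3(BJ)/def2-SVP in the gas phase that comes to 17.5 kcal/mol. Across the step it comes with a -54.2 kcal/mol reaction energy in electronic energy between the minima at the two ends of the path at B3LYP-D3(BJ)/def2-SVP in the gas phase.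

Next, the level whose name differs only by the missing dispersion term. For the climb I get a barrier in electronic energy above the minimum at the reactant end of the path at B3LYP/def2-SVP//B3LYP-D3(BJ)/def2-SVP in the gas phase that comes to 17.4 kcal/mol. Set against the starting level, in electronic energy in the gas phase, the change from B3LYP-D3(BJ)/def2-SVP to B3LYP/def2-SVP//B3LYP-D3(BJ)/def2-SVP moves the barrier, counted from the minimum at the reactant end of the path, by 0.1 kcal/mol, which counts as about the same. Between the two minima there is a -55.5 kcal/mol reaction energy in electronic energy between the minima at the two ends of the path at B3LYP/def2-SVP//B3LYP-D3(BJ)/def2-SVP in the gas phase.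

Then the next name on my list. The single points yield a barrier in electronic energy above the minimum at the reactant end of the path at M06-2X/def2-TZVP//B3LYP-D3(BJ)/def2-SVP in the gas phase that comes to 21.3 kcal/mol. As for the shift, in electronic energy in the gas phase, the change from B3LYP-D3(BJ)/def2-SVP to M06-2X/def2-TZVP//B3LYP-D3(BJ)/def2-SVP raises the barrier, counted from the minimum at the reactant end of the path, by 3.7 kcal/mol. The step as a whole has a -53.1 kcal/mol reaction energy in electronic energy between the minima at the two ends of the path at M06-2X/def2-TZVP//B3LYP-D3(BJ)/def2-SVP in the gas phase.

Finally the remaining level. Here the methoxy shift faces a barrier in electronic energy above the minimum at the reactant end of the path at ωB97M-V/def2-TZVP//B3LYP-D3(BJ)/def2-SVP in the gas phase that comes to 20.6 kcal/mol. Against the geometry's own level, in electronic energy in the gas phase, the change from B3LYP-D3(BJ)/def2-SVP to ωB97M-V/def2-TZVP//B3LYP-D3(BJ)/def2-SVP raises the barrier, counted from the minimum at the reactant end of the path, by 3.1 kcal/mol. The two ends of the path are separated by a -49.9 kcal/mol reaction energy in electronic energy between the minima at the two ends of the path at ωB97M-V/def2-TZVP//B3LYP-D3(BJ)/def2-SVP in the gas phase.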